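What comes to mind first on seeing `COc1cccc[n:9]1.C[C:2](=[O:5])[O:4][OH:7]>>COc1cccc[n+:9]1[O-:7].C[C:2]([OH:5])=[O:4]`? The forecaster thought of the lone pair on N9 attacking the outer peroxide oxygen O7. It reasoned that the weak oxygen-oxygen bond would give way during this attack. As drawn, from left to right, this step is an oxidation of a pyridine at nitrogen to its N-oxide by a peracid. Partner A is `COc1cccc[n:9]1`, which bears N9, and partner B is `C[C:2](=[O:5])[O:4][OH:7]`, which bears C2, O4, O5, H7 and O7.

The drawing can be read atom by atom. The ring nitrogen N9 stands next to the ring carbon that bears the methoxy group. In the peracid, O7 carries H7 and is joined to O4, while C2 bears O4, the methyl group and the doubly bound O5. Two bonds form, N9-O7 and H7-O5, and two break, O7-H7 and O7-O4. On the acid side, O4-C2 rises to a double bond and C2-O5 drops to a single bond.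

The forecaster reasoned that the methoxy group would push electrons into the ring and that its place beside N9 would obstruct the incoming peroxide. It argued that a weak peroxide bond would make partner B a reactive oxidant. Weighing these influences, the forecaster expected a barrier from the complex somewhat above that of a simple pyridine without such a neighbour. The forecaster expected N9-O7 at the transition state to be stretched well beyond its length in the product. The forecaster reasoned that O7-H7 would lengthen only modestly because the proton transfer would trail the reorganization of the heavy atoms. The forecaster judged the transition state early because the reaction should be strongly exothermic. It reasoned that the oxygen-oxygen bond would be only partly stretched and that the proton would scarcely have moved.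

Now the calculation takes over. The path has a single stage. For every energy that comes next, unless something else is named, an energy here is an electronic energy at ωB97M-V/def2-TZVP on geometries from B3LYP-D3(BJ)/def2-SVP in the gas phase, and a barrier is counted from the complex of the two partners. Across the whole step the calculation gives a -19.5 kcal/mol reaction energy in electronic energy between the minima at the two ends of the path at ωB97M-V/def2-TZVP//B3LYP-D3(BJ)/def2-SVP in the gas phase. The cost of reaching the saddle point divides into distortion of each partner and interaction between them. The electronic distortion energy of partner B at B3LYP-D3(BJ)/def2-SVP in the gas phase, 35.3 kcal/mol, is larger than that of partner A, 3.3 kcal/mol. The 3.3 kcal/mol of electronic energy to distort partner A, the 35.3 kcal/mol of electronic energy to distort partner B and the electronic interaction energy of -25.1 kcal/mol between them add up to the barrier of 13.5 kcal/mol in electronic energy above the separated molecules at B3LYP-D3(BJ)/def2-SVP in the gas phase. Counted from the complex, the climb comes out as a 34.1 kcal/mol barrier in electronic energy above the complex of the two partners at ωB97M-V/def2-TZVP//B3LYP-D3(BJ)/def2-SVP in the gas phase. The blind forecast of 20.0 kcal/mol for the barrier in electronic energy above the complex of the two partners at ωB97M-V/def2-TZVP//B3LYP-D3(BJ)/def2-SVP in the gas phase was 14.1 kcal/mol too low.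

The geometry comes next, beginning with the new link to the ring. The calculation has an N9-O7 distance of 1.30 Å at the product end of the path and an N9-O7 distance of 1.81 Å at the transition state. The forecast of 2.00 Å for N9-O7 was 0.19 Å too long. For the bond that holds the proton, the optimised structures have an O7-H7 distance of 1.01 Å at the reactant end of the path and an O7-H7 distance of 1.02 Å at the transition state. The forecast of 1.05 Å for O7-H7 was 0.03 Å too long, which counts as a hit. The peroxide link shows an O7-O4 distance of 1.43 Å at the reactant end of the path and an O7-O4 distance of 1.92 Å at the transition state. The receiving oxygen O5 stands in an H7-O5 distance of 1.58 Å, and the path ends with an H7-O5 distance of 1.02 Å at the product end of the path.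

What of the electrons on this path? Before any answer, the bond orders are of Wiberg's kind, in the IAO basis and the charges are IAO charges, at B3LYP-D3(BJ)/def2-SVP. In the frontier orbitals the calculation places the HOMO of partner A at -6.4 eV at B3LYP-D3(BJ)/def2-SVP and the LUMO of partner B at -0.4 eV at B3LYP-D3(BJ)/def2-SVP. The gap from the HOMO of partner A to the LUMO of partner B at B3LYP-D3(BJ)/def2-SVP, 6.0 eV, is smaller than the gap from the HOMO of partner B to the LUMO of partner A at B3LYP-D3(BJ)/def2-SVP, 7.1 eV. At the saddle point, partner A has given up 0.46 e of charge at the transition state, and partner B has taken up 0.46 e of charge at the transition state. The ring nitrogen carries -0.31 e on N9 at the reactant end of the path and -0.10 e on N9 at the transition state. The inner peroxide oxygen carries -0.19 e on O4 at the reactant end of the path and -0.40 e on O4 at the transition state.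

How far has each bond come? The bond order of N9-O7 at the transition state, 0.51, is larger than that of H7-O5, 0.18. The bond order of O7-O4 at the transition state, 0.42, is smaller than that of O7-H7, 0.68. In terms of progress, N9-O7 has made 41% of its change in bond order at the transition state, and O7-O4 has made 57% of its change in bond order. For the proton, O7-H7 has made 5% of its change in bond order, and H7-O5 has made 26% of its change in bond order. The four forming and breaking bonds have made 32% of their change in bond order on average, with a synchronicity of 0.65 at the transition state. The blind forecast that the transition state would be early holds: the transition state is early.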